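`COC1=[CH:5][C@H:10]2[N:1]=[N:4][C@:6]1(C)[N:3]=[N:2]2>>COc1[c:6](C)[n:4][n:1][cH:10][cH:5]1.[N:2]#[N:3]`

`CC1=[CH:5][C@@H:10]2[N:1]=[N:4][C@@:6]1(C)[N:3]=[N:2]2>>Cc1[c:6](C)[n:4][n:1][cH:10][cH:5]1.[N:2]#[N:3]`

The pair shown is made of two reactions of a single class: from left to right as drawn, a retro-Diels-Alder loss of dinitrogen from the bicyclic adduct of an azine and an alkyne each time.

One group is the single change between the two: the methoxy member has a methoxy group on a ring carbon where the methyl member has a methyl group. On the left-hand side of each reaction stands one bicyclic molecule. Its bridgehead carbons, C6 with a methyl group and C10 with a hydrogen, are linked by three two-atom bridges: N1 and N4, N3 and N2, and C5 with the carbon holding the changed group. On the right-hand side stand two molecules: dinitrogen, and a six-membered ring made of that carbon, C6, N4, N1, C10 and C5. In both reactions C6-N3 and N2-C10 break, and no new link between atoms appears. N3-N2, a double bond on the left-hand side, is the triple bond of dinitrogen on the right-hand side. C6-N4, C10-N1 and C10-C5, single bonds on the left-hand side, gain double-bond character in the ring, and N1-N4, a double bond on the left-hand side, becomes a ring bond there. The changed group stands on neither atom of a broken bond. On both sides of each reaction its carbon is next to C6, one end of a broken bond, and next to C5, with C10 two bonds off.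

One definition serves both members: right-hand side less left-hand side, taken between the separate, relaxed molecules of the two sides; a difference of 1.0 kcal/mol or less is too close to call; above that, the lower reaction energy is the more negative or less positive one; the same structures, those optimised at B3LYP-D3(BJ)/def2-SVP, are used at both levels; only the level changes; the reaction energies stay electronic and in the gas phase.

The methoxy member's reaction energy at B3LYP/def2-SVP amounts to -67.1 kcal/mol, the methyl member's to -64.8 kcal/mol: a difference of 2.3 kcal/mol, and the methoxy member lies lower.

At B3LYP-D3(BJ)/def2-SVP the reaction energy of the methoxy member is -62.1 kcal/mol and that of the methyl member -59.7 kcal/mol, so that the methoxy member lies 2.4 kcal/mol lower.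

On paper, the methyl member's reaction forwards and the methoxy member's backwards add up to an exchange, whose energy is the methyl member's reaction energy less the methoxy member's.

The methoxy member's reaction energy shifts by +5.0 kcal/mol between B3LYP/def2-SVP and B3LYP-D3(BJ)/def2-SVP; the methyl member's shifts by +5.1 kcal/mol: the difference goes from +2.3 kcal/mol to +2.4 kcal/mol, a change of 0.1 kcal/mol.

For this class the count runs over 48 pairs, which draw on 35 reactions: a reaction energy shifts by 5.1 kcal/mol in the median, a difference by 0.1 kcal/mol (sizes only); eight in ten differences change by 0.3 kcal/mol at most; a lower member can be named at B3LYP/def2-SVP in 26 pairs: at B3LYP-D3(BJ)/def2-SVP the same member is lower in 24, the other in none, and the call is too close in 2; this pair was itself counted.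

Given a further pair from this class, estimate the difference at B3LYP-D3(BJ)/def2-SVP by the one at B3LYP/def2-SVP; eight times out of ten the two lie within 0.3 kcal/mol; of the 26 ranked pairs the ranking survives in 24; single reaction energies are shifted at least twice as much, 5.1 kcal/mol against 0.1 kcal/mol in the median; the 0.3 kcal/mol reflects how the differences scatter, not how accurate either level is.

In this pair the difference changes by 0.1 kcal/mol, within the rule's 0.3 kcal/mol; and the methoxy member keeps the lower reaction energy from B3LYP/def2-SVP to B3LYP-D3(BJ)/def2-SVP.

How often such an estimate holds was counted on some computed cases of the class; for further cases it may hold less often.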